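Two ethynyl groups and one carbonyl oxygen stand on or next to the reacting atoms of `C#C[C:2](=O)[NH:5][CH2:9][C:4]#C>>[NH:5]=[CH2:9].C#C[C:2](=O)[C:4]#C`. A carbon-carbon bond forms, a carbon-carbon bond breaks, a carbon-nitrogen bond breaks and a carbon-nitrogen single bond becomes a double bond: this step and the other members of its class, steps that start from one molecule, taken from two public data sets and computed anew, share this pattern of bonds. The class takes in which changing bonds share an atom and leaves out all else in a structure; in size the members go up to 10 non-hydrogen atoms. The reactant in this case, `C#[C:4][CH2:9][NH:5][C:2](=O)C#C`, is a secondary amide. Its carbonyl carbon C2 bears the oxygen, an ethynyl group and the nitrogen N5. N5 bears one hydrogen and links C2 to the methylene carbon C9, and C9 bears C4, the inner carbon of the other ethynyl group. The four atoms C2, N5, C9 and C4 thus stand in an open chain in the reactant, and the whole change of bonding is confined to them. N5-C2 breaks, which takes the amide link apart. C9-C4 breaks, which parts the methylene carbon from its alkyne. C2-C4 forms, joining the two ends of the chain, and at the saddle point the reacting atoms form a ring of four atoms. C9-N5 rises to a double bond. One molecule gives two: `[CH2:9]=[NH:5]`, methanimine, in which C9 bears two hydrogens and N5 one, and `C#C[C:2](=O)[C:4]#C`, a ketone in which C2 bears the oxygen and both ethynyl groups. On geometries from B3LYP-D3(BJ)/def2-SVP throughout: electronic energies in the gas phase, with barriers from the minimum at the reactant end of the path. At M06-2X/def2-TZVP this step's barrier is 93.9 kcal/mol, at ωB97M-V/def2-TZVP 92.7 kcal/mol: a move by -1.2 kcal/mol. Its class, 162 steps computed alike, has a median of -0.3 kcal/mol for that change, with eight of ten from -1.4 kcal/mol to +1.0 kcal/mol: this step lies inside that span. In the median the class hardly moves, by -0.3 kcal/mol: what matters is the allowance; for a next step of this class computed alike, add the class's median to its barrier at M06-2X/def2-TZVP and allow 1.3 kcal/mol either way for the barrier at ωB97M-V/def2-TZVP: the sum lay that near in eight of ten or more of the steps counted. Taken as it is, this step's barrier at M06-2X/def2-TZVP misses the one at ωB97M-V/def2-TZVP by 1.2 kcal/mol; with the median added it reads 93.6 kcal/mol and misses by 0.9 kcal/mol: within the allowance. The 162 steps counted include this step.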